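What does the step `CC(=O)N[c:5]1o[cH:9][cH:8][cH:6]1.C[N:1]=[O:3]>>CC(=O)N[C@@:5]12O[C@@H:9]([CH:8]=[CH:6]1)[O:3][N:1]2C` do to its two molecules, atom by atom and bond by bond?

An acetylamino group sits on C5 of the furan `CC(=O)N[c:5]1[cH:6][cH:8][cH:9]o1`, and C9, on the other side of the ring oxygen, carries a hydrogen atom. In nitrosomethane `C[N:1]=[O:3]`, a methyl group sits on N1, which is doubly bonded to O3. The step drawn here, read from left to right, is a hetero-Diels-Alder reaction of a diene with a heterodienophile.

The product side holds one molecule, the bicyclic `CC(=O)N[C@@:5]12[CH:6]=[CH:8][C@@H:9]([O:3][N:1]1C)O2`. Two bonds are new there: C5-N1 joins the nitrogen bearing the methyl group to the carbon bearing the acetylamino group, and C9-O3 joins the oxygen to the carbon bearing hydrogen. No pair of bonded atoms is parted. N1-O3 drops to a single bond. Taking the furan as drawn with two double bonds, C5-C6 and C8-C9 each drop to a single bond, and C6-C8 rises to a double bond. C5 and C9 carry four single bonds each on the product side, and both are drawn as stereocentres. They are the two bridgeheads, spanned by the ring oxygen, by C6 and C8, and by N1 and O3. C9 now holds two oxygen atoms, the ring oxygen and O3, while C5 holds two nitrogen atoms, N1 and the acetylamino nitrogen, beside the ring oxygen.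

The class is one in which two molecules become one; geometries, harmonic frequencies and energies are all computed at B3LYP-D3(BJ)/def2-SVP in the gas phase; each reaction energy is the difference between the separate, relaxed molecules of the two sides: what the product side has, less what the reactant side has; each species counts as an ideal gas at 1 atm, 298.15 K. A correction of +17.8 kcal/mol leads from this step's reaction energy of -4.9 kcal/mol in electronic energy to 12.9 kcal/mol in free energy. By itself the entropy term is +15.4 kcal/mol: of two molecules' translation and rotation only one molecule's is left in the product; the rest of the correction, +2.4 kcal/mol, is zero-point energy and thermal enthalpy. Over 22,021 computed steps of every class in which two molecules become one (up to 28 non-hydrogen atoms), +18.1 kcal/mol is the median correction, and from +16.1 kcal/mol to +19.7 kcal/mol lie four in five; for a step whose class is not counted, that gives: electronic reaction energy plus 18.1 kcal/mol, margin 2.0 kcal/mol. The margin is too narrow for some kinds of joining, though, whose correction is only about 15 kcal/mol. +18.7 kcal/mol is the median correction of 648 counted steps of this one class; four in five of them lie from +17.1 kcal/mol to +19.4 kcal/mol; this step lies inside that range. The finer rule puts the reaction energy in free energy of a further step of the class at its electronic reaction energy plus 18.7 kcal/mol, margin 1.6 kcal/mol (how far that range reaches from its median); what the margin covers is the correction's spread, not the error of a reaction energy. For this step the coarser estimate is 13.2 kcal/mol, the computed value 12.9 kcal/mol: 0.3 kcal/mol away, inside the coarser rule's margin of 2.0 kcal/mol. With the class's median instead, -4.9 kcal/mol plus 18.7 kcal/mol makes 13.8 kcal/mol, 0.9 kcal/mol away from the computed 12.9 kcal/mol, inside the class's margin of 1.6 kcal/mol; the nearer estimate is the coarser one.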